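`N#Cc1ccc([C:5](c2ccc(C#N)cc2)=[O+:3][O-:4])cc1.[OH2:2]`

C5 carries two benzene rings, and each ring bears a cyano group in the para position. The two aryl groups are identical. The same carbon is double-bonded to O3, an oxygen with a formal positive charge, and O3 is joined to O4, an oxygen with a formal negative charge. In the reactant, O4 has O3 as its only neighbour, and C5 has three neighbours: two ring carbons and O3. The partner is a water molecule, with O2 as its oxygen and H2 as one of its two hydrogens.

The step as drawn is `N#Cc1ccc([C:5](c2ccc(C#N)cc2)=[O+:3][O-:4])cc1.[OH2:2]>>N#Cc1ccc([C:5](c2ccc(C#N)cc2)([O:3][OH:4])[OH:2])cc1`. The step drawn here, read from left to right, is a gas-phase addition of the O-H bond of a single water or alcohol molecule across a carbonyl oxide.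

The two sides of the drawing show what must change. Two bonds form, C5-O2 and O4-H2, and one breaks, O2-H2. C5-O3 drops to a single bond. H2 thus moves from O2 to O4, and O2 keeps its other hydrogen as a hydroxyl group on C5. O3, O4 and H2 make up a hydroperoxy group on the same carbon, which now has four neighbours. The formal charges on O3 and O4 are gone from the drawn product, and the rings and cyano groups stay as they are.

In this account, energies are given in electronic energy at B3LYP-D3(BJ)/def2-SVP in the gas phase, unless something else is named, and a barrier is counted from the complex of the two partners. Throughout, the bond orders are of Wiberg's kind, in the IAO basis and the charges are IAO charges.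

The atoms to look at on the climb are H2, O2, O4 and C5. 26% into the stretch of the path in which the bonds change, the electronic energy at B3LYP-D3(BJ)/def2-SVP in the gas phase stands at 7.4 kcal/mol above the complex of the two partners; C5-O2 is 2.13 Å long (bond order 0.21), O4-H2 is 1.54 Å long (0.21), O2-H2 is 1.03 Å long (0.67).

Where on this path does the transition state lie? The transition state lies at 36% of the stretch of the path in which the bonds change. For this saddle point the calculation finds an 8.6 kcal/mol barrier in electronic energy above the complex of the two partners at B3LYP-D3(BJ)/def2-SVP in the gas phase. Beside it stands an 8.3 kcal/mol barrier in electronic energy above the complex of the two partners at ωB97M-V/def2-TZVP//B3LYP-D3(BJ)/def2-SVP in the gas phase.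

How far have the forming and breaking bonds changed at the transition state? The three forming and breaking bonds have made 33% of their change in bond order at the transition state, on average: by that measure (under 40% early, over 60% late) it is early; where it lies on the way, in per cent of the stretch, is another measure.

Do O4-H2 and O2-H2 change one after the other, or as a pair? Along the path O4-H2 and O2-H2 change together.

Where along the path does each of these two reach half of its change? O4-H2 reaches half of its change at 42% of the stretch of the path in which the bonds change, and O2-H2 reaches half of its change at 42% of that stretch.

What of the new bond at C5, C5-O2? C5-O2 reaches half of its change at 45% of that stretch. The path runs in one stage.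

On the descent, the bonds to look at are C5-O2, between the carbon and the incoming oxygen, and O2-H2, the bond that breaks. 96% into the stretch of the path in which the bonds change, the electronic energy at B3LYP-D3(BJ)/def2-SVP in the gas phase stands at 24.3 kcal/mol below the complex of the two partners; C5-O2 is 1.44 Å long (bond order 0.93), O4-H2 is 0.98 Å long (0.79), O2-H2 is 1.84 Å long (0.07).

The point at 96% of that stretch is not the path's end: its energy stands 5.0 kcal/mol above the minimum at the product end of the path. The step has a reaction energy of -29.3 kcal/mol in electronic energy between the minima at the two ends of the path at B3LYP-D3(BJ)/def2-SVP in the gas phase.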